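Which bonds have to be made and broken in `C[c:9]1[n:6][n:7][n:2](-c2ccc(OC(F)(F)F)cc2)[n:8]1>>C[C:9]#[N+:8][N-:2]c1ccc(OC(F)(F)F)cc1.[N:6]#[N:7]`, and how high is the barrier on the way there?

C9-N6 and N2-N7 are the two bonds that have to break, and no bond forms between atoms that are apart in the reactant; C9-N8 and N7-N6 remain in place and change their order. As drawn, from left to right, this step is a loss of dinitrogen from a 2,5-disubstituted tetrazole to a nitrile imine.

The reactant, `C[c:9]1[n:6][n:7][n:2](-c2ccc(OC(F)(F)F)cc2)[n:8]1`, is one molecule with a five-membered ring of one carbon and four nitrogens. Going round the ring from the carbon, the atoms are C9, N6, N7, N2 and N8, and N8 closes the ring back to C9. C9 carries a methyl group. N2 carries the aryl group, a benzene ring bonded to N2 through one of its carbons, with a trifluoromethoxy group in the para position. N6, N7 and N8 carry no substituent.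

N6 and N7 are neighbours in the ring. C9-N6 ties this pair to the ring carbon at one end, and N2-N7 ties it to the substituted nitrogen at the other end. Cutting these two bonds takes the ring apart, and its five atoms end up in two molecules. None of the bonds in the methyl group, the benzene ring or the trifluoromethoxy group changes.

Two molecules stand on the right. One is dinitrogen, `[N:6]#[N:7]`, in which N7-N6 is a triple bond. The other, `C[C:9]#[N+:8][N-:2]c1ccc(OC(F)(F)F)cc1`, is an open chain in which C9-N8 is a triple bond; N8 now bears a formal positive charge and N2 a formal negative charge. The two charged nitrogens remain bonded to each other.

Counted from the minimum at the reactant end of the path; in this class one molecule passes through the saddle point; all at B3LYP-D3(BJ)/def2-SVP, geometries and harmonic frequencies too, as an ideal gas at 298.15 K and 1 atm. From electronic to Gibbs free energy a barrier adds three changes: zero-point energy, thermal enthalpy, and entropy times minus the temperature. A correction of -3.9 kcal/mol leads from 38.3 kcal/mol in electronic energy to 34.4 kcal/mol in free energy. By itself the entropy term is -0.9 kcal/mol: on one molecule's way to the saddle point, translation and nearly all rotation stay as they were. In the 56 reactions counted for this class the median correction is -4.3 kcal/mol, four in five from -4.9 kcal/mol to -3.9 kcal/mol; here it lies at the upper end of that range. For a further reaction of the class: its electronic barrier less 4.3 kcal/mol, margin 0.6 kcal/mol: enough in at least four of five counted reactions. Here: 38.3 kcal/mol less 4.3 kcal/mol leaves 34.0 kcal/mol, against 34.4 kcal/mol computed: 0.4 kcal/mol apart, inside the margin.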